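The reaction `C[C:10](=[O:3])[CH:1]=[C:8]=[O:5].COCC[CH:9]=[O:6]>>COCC[C@@H:9]1[O:3][C:10](C)=[CH:1][C:8](=[O:5])[O:6]1` asks for two new bonds, O3-C9 and C8-O6, and breaks no connection between atoms outright. As drawn, from left to right, this step is a [4+2] cycloaddition of an alpha-oxoketene with a carbonyl compound to a 1,3-dioxin-4-one.

On the left stands `C[C:10](=[O:3])[CH:1]=[C:8]=[O:5]`, a chain of ketone and ketene: C10 carries a methyl group and is double-bonded to O3, C1 carries one hydrogen, and C8 is the ketene carbon, double-bonded to both C1 and O5. Its partner `COCC[CH:9]=[O:6]` is an aldehyde: C9 carries one hydrogen, is double-bonded to O6, and bears a two-carbon chain that ends in a methoxy group. On the right stands `COCC[C@H:9]1[O:6][C:8](=[O:5])[CH:1]=[C:10](C)[O:3]1`, a single molecule with a six-membered ring that holds two oxygen atoms. In that ring O3 joins C10 to C9, and O6 joins C9 to C8. C9-O6 drops to a single bond, as do O3-C10 and C1-C8, and C10-C1 rises to a double bond. C9 now carries four different substituents, namely hydrogen, the chain, O3 and O6, and the drawing fixes its configuration. O5 stands outside the ring as the carbonyl oxygen on C8, and C1, with its one hydrogen, lies between C8 and C10.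

Reaction energies are differences between the separate, relaxed molecules of the two sides; the comparison is of electronic energies in the gas phase; the geometries come from B3LYP-D3(BJ)/def2-SVP and stay the same at both levels. For this step the calculation gives a reaction energy of -34.4 kcal/mol at M06-2X/def2-TZVP and of -32.5 kcal/mol at ωB97M-V/def2-TZVP; the shift is +1.9 kcal/mol. For this class (473 counted steps), shifts run from +1.2 kcal/mol to +2.5 kcal/mol in eight cases of ten, with a median of +1.9 kcal/mol; among those counted, this step lies inside that span. Given a further step of the class, the reaction energy at ωB97M-V/def2-TZVP is estimated as the one at M06-2X/def2-TZVP plus 1.9 kcal/mol; the margin is 0.7 kcal/mol, as far as that span reaches from the median; the margin tells how well the one level can stand in for the other in this class, not how accurate either is. On this step -34.4 kcal/mol plus 1.9 kcal/mol gives -32.5 kcal/mol, which is the value computed at ωB97M-V/def2-TZVP to the tenth.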